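Start with the four-membered ring of `C[C@:2]1(CC#N)[CH:6]=[CH:5][O:1]1`. C2 carries a methyl group and a cyanomethyl group, and inside the ring it is bonded to O1 and C6. C5 and C6 hold one hydrogen each, and C5 is the other ring neighbour of O1. The cyano group sits at the far end of the side chain and keeps all its bonds as drawn. The whole change as drawn is `C[C@:2]1(CC#N)[CH:6]=[CH:5][O:1]1>>C/[C:2](CC#N)=[CH:6]\[CH:5]=[O:1]`.

As drawn, from left to right, this step is a four-electron ring opening of a 2H-oxete.

Reading the two sides against each other, one bond breaks: O1-C2. O1-C5 rises to a double bond, C6-C2 rises to a double bond, and C5-C6 drops to a single bond. The ring is gone in the product, an open chain with an aldehyde group at C5 and a carbon-carbon double bond at C2.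

That leaves several open questions. How long is O1-C2 at the transition state, and how far has it gone in its change? Where do the other three bonds stand at that point? Where does the transition state lie between the two ends? Does either end of the breaking bond take up charge? And how high is the climb, and where does the step finish?

In the optimised structures, the breaking bond shows an O1-C2 distance of 1.48 Å at the reactant end of the path and an O1-C2 distance of 2.04 Å at the transition state.

By bond order is meant the Wiberg bond order in the IAO basis, by charge the IAO charge, at B3LYP-D3(BJ)/def2-SVP. For this same bond, O1-C2 stands at 53% of its change in bond order at the transition state, with a bond order of 0.45 for O1-C2. The three bonds that change in order stand at a bond order of 1.39 for O1-C5, a bond order of 1.22 for C6-C2 and a bond order of 1.50 for C5-C6. On the position along the path, the transition state is central, and the path runs in one stage.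

Now the two ends of the breaking bond. The oxygen end holds -0.38 e on O1 at the reactant end of the path and -0.46 e on O1 at the transition state. The carbon end holds 0.27 e on C2 at the reactant end of the path and 0.27 e on C2 at the transition state.

That brings us to the energy. Energies are given in enthalpy at PBE0-D3(BJ)/def2-SVP//B3LYP-D3(BJ)/def2-SVP in the gas phase, unless something else is named, and a barrier is counted from the reactant at its lowest located minimum. To open the ring, the molecule has to pass a 29.7 kcal/mol barrier in enthalpy above the reactant at its lowest located minimum at PBE0-D3(BJ)/def2-SVP//B3LYP-D3(BJ)/def2-SVP in the gas phase. The step closes with a reaction energy in enthalpy between the separate, relaxed molecules of the two sides at PBE0-D3(BJ)/def2-SVP//B3LYP-D3(BJ)/def2-SVP in the gas phase that comes to -21.1 kcal/mol.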